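Question: for the addition of `COC[N:8]=[N+:3]=[N-:2]` to `[CH2:9]=[CH:4]COC` that closes the ring of `COC[C@@H]1CN=NN1COC`, how high is the barrier, how long are the two new bonds at the transition state, and where on the path does that transition state lie?

The forecaster thought at once of a three-nitrogen unit adding across a terminal alkene in one transition state. The forecaster judged the methoxymethyl groups on both molecules to be weak influences, and it reasoned that neither molecule would be activated. The forecaster reasoned that the nitrogen chain would have to bend and that the alkene would have to give up its pi bond ahead of any return from new bonding. A barrier of the usual size for an unactivated pair was therefore expected.

For the lengths, the forecaster mistook the terminal nitrogen N2 for the more nucleophilic end, which in an azide is the substituted nitrogen N8, and it expected N2 to reach the unsubstituted carbon C9 with the shorter contact. The forecaster argued that the methoxymethyl group on C4 would stand in the way of N8, so that N8-C4 should be the longer of the two. Both contacts were expected to be beyond their final lengths while the nitrogen chain should already be bent and the alkene carbons pyramidal. The forecaster concluded that the transition state would be central.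

As drawn, N8-C4 forms and N2-C9 forms, and the product holds a ring of five atoms, three of them nitrogen. To fix the names, partner A is `COC[N:8]=[N+:3]=[N-:2]`, which bears N2, N3 and N8, and partner B is `[CH2:9]=[CH:4]COC`, which bears C4 and C9. At the transition state the reacting atoms form a ring of five atoms, and the path has a single stage.

Geometry comes next. The optimised saddle point has N8-C4 at 2.17 Å at the transition state. On this contact, the forecast of 2.35 Å for N8-C4 came out 0.18 Å too long. The other contact is found as N2-C9 at 2.15 Å. The forecast of 2.15 Å for N2-C9 came out exactly right, which counts as a hit. The path ends with N8-C4 at 1.47 Å at the product end of the path and N2-C9 at 1.48 Å.

Now the energy, with its convention stated once: barriers are counted from the separated molecules; unless something else is named they are given in electronic energy, in the gas phase, at ωB97M-V/def2-TZVP//B3LYP-D3(BJ)/def2-SVP. Splitting the climb into its parts at the geometry level, the 22.4 kcal/mol of electronic energy to distort partner A, the 6.6 kcal/mol of electronic energy to distort partner B and the electronic interaction energy of -16.0 kcal/mol between them add up to the barrier of 13.0 kcal/mol in electronic energy above the separated molecules at B3LYP-D3(BJ)/def2-SVP in the gas phase. The calculation also yields a reaction energy in electronic energy between the separate, relaxed molecules of the two sides at ωB97M-V/def2-TZVP//B3LYP-D3(BJ)/def2-SVP in the gas phase that comes to -34.1 kcal/mol. For the climb itself it finds a barrier in electronic energy above the separated molecules at ωB97M-V/def2-TZVP//B3LYP-D3(BJ)/def2-SVP in the gas phase that comes to 20.0 kcal/mol. As to the height, the blind forecast of 21.0 kcal/mol for the barrier in electronic energy above the separated molecules at ωB97M-V/def2-TZVP//B3LYP-D3(BJ)/def2-SVP in the gas phase came out 1.0 kcal/mol too high, which counts as a hit.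

What remains is the place of the transition state on the path, which is read from bond orders; bond orders are Wiberg bond orders in the IAO basis, at B3LYP-D3(BJ)/def2-SVP. In the calculation N8-C4 has made 31% of its change in bond order at the transition state, and N2-C9 has made 36% of its change in bond order. On average the two forming bonds stand at 34% of their change in bond order. Among the bonds already present, the saddle point shows a bond order of 1.42 for N8-N3, a bond order of 1.56 for C4-C9 and a bond order of 2.09 for N3-N2. Regarding position, the blind forecast that the transition state would be central does not hold: the transition state is early.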